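Every bond stays in place on both sides of this step, and the start and the end share one drawing: `O=S(=O)(/C=C/c1ccc(Br)cc1)[N:4]1[CH2:1][CH2:3][CH:2]([CH2:5]c2ccccc2)[CH2:7][CH2:6]1`. The moving part is the six-membered ring C1-C3-C2-C7-C6-N4, with N4 carrying the sulfonyl group, its styryl arm and the bromophenyl ring at the far end. Across the ring from N4, C2 carries the benzyl group through C5. The motion is a piperidine ring leaving its chair. C5 on C2 is equatorial in the starting chair. The ring begins as a chair and ends as a twist-boat. Both energies and geometries were computed with OrbMol v2, a neural network potential.

The forecaster, working blind from the drawing, began with the plain saturated six-membered carbon ring and took its cost of leaving the chair as a baseline, most of it coming from eclipsing along the carbon-carbon bonds as torsions pass through zero. The sulfonyl group draws on the nitrogen's lone pair, so N4 was taken as flattened, with soft torsions and no hydrogen to eclipse, and torsions about C1-N4 and C6-N4 were thought to cost less than those about carbon-carbon bonds. A crest with its flattened section near N4 therefore seemed likely to take a little off the barrier, helped by a chair already somewhat flattened at that end. The benzyl group on C2 was expected to stay pseudo-equatorial in the twist-boat, pointing away from the ring and adding only a trifle through crowding with neighbouring hydrogens. The styryl arm and bromophenyl ring were judged remote spectators, though the sulfonyl group was allowed to rotate to ease contacts with the hydrogens on C1 and C6. The forecaster therefore settled on a barrier a little below the carbocyclic value and an end form sitting above the start by about the plain ring's twist-boat cost.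

The calculation came after that forecast, and it runs as follows. The zero is the first minimum, with gas-phase electronic energy, unless noted. The path from the chair crosses a saddle point 11.2 kcal/mol above the start in electronic energy. A single starting conformer lies behind the barrier. On the barrier in electronic energy the forecaster said 9.5 kcal/mol, which is 1.7 kcal/mol too low. The same crossing carries a barrier of 11.8 kcal/mol in free energy at 298 K, low modes treated after Grimme. Two readings describe the shape along the way. The total pucker of the ring reads 0.54 Å at the top of the barrier, against 0.54 Å in the chair and 0.74 Å in the twist-boat. The sum of the three bond angles at N4 is about 355° in the chair, 354° at the top of the barrier and about 350° in the twist-boat. The potential approximates ωB97M-V/def2-TZVPD. Counted from the start, the final form is 5.5 kcal/mol higher in electronic energy. For end minus start in electronic energy the forecast was 5.0 kcal/mol, 0.5 kcal/mol too low. In free energy at 298 K, the end minus the start is 5.7 kcal/mol. The twist-boat then faces a barrier of 5.7 kcal/mol in electronic energy for the way back. Other ways out of this chair, and the other chair, were not computed.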